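The bonds to make and break can be read straight from the reaction, `CN(C)[c:2]1[cH:3][cH:5][c:8]([O:9][CH2:12][CH:10]=[CH2:7])[cH:6][cH:11]1>>CN(C)[C:2]1=[CH:3][C@H:5]([CH2:7][CH:10]=[CH2:12])[C:8](=[O:9])[CH:6]=[CH:11]1`: C5-C7 forms and O9-C12 breaks. Everything else is a reshuffling of double bonds around those two changes. On the left stands `[CH2:7]=[CH:10][CH2:12][O:9][c:8]1[cH:5][cH:3][c:2](N(C)C)[cH:11][cH:6]1`, an allyl aryl ether. Its six-membered carbon ring runs C2, C3, C5, C8, C6, C11, with the dimethylamino group on C2 and the oxygen O9 on C8, straight across from it. O9 carries the allyl chain through its methylene carbon C12, which leads to C10 and then to the terminal carbon C7. On the right stands `C=CC[C@H]1C=C(N(C)C)C=CC1=O`, a cyclohexadienone, where the benzene ring has given way to a ring ketone.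

The chain changes its point of attachment. It leaves O9 at C12 and arrives on the ring carbon C5 through C7, the other end of the allyl unit. The carbon once bonded to oxygen thus ends up as the terminal methylene of the new allyl group. On the chain, C12-C10 rises to a double bond and C10-C7 drops to a single bond. At the oxygen, C8-O9 rises to a double bond, and that is the ketone. In the ring, C5-C8, C5-C3, C8-C6 and C2-C11 drop to single bonds, while C3-C2 and C11-C6 rise to double bonds. C5 ends with four single bonds, its hydrogen still on it and the allyl group beside it, a stereocentre as drawn. The dimethylamino group now stands on the double bond C3-C2.

At the transition state, C5, C8, O9, C12, C10 and C7 form a ring of six atoms in a chair shape, and a bond that changes lies outside that ring. How high is that saddle point?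

Each number in a solvent rests on single points at the gas-phase geometries, in electronic energy at B3LYP-D3(BJ)/def2-SVP, and is set against the gas phase; the barrier is counted from the minimum at the reactant end of the path; up to 0.5 kcal/mol counts as about the same. The calculation finds a barrier of 30.9 kcal/mol in the gas phase for this step. In the conductor-like model acetonitrile lowers the barrier by 1.6 kcal/mol and toluene lowers it by 0.8 kcal/mol. In SMD acetonitrile lowers the barrier by 1.0 kcal/mol and toluene lowers it by 0.6 kcal/mol. For acetonitrile SMD leaves the barrier 0.6 kcal/mol above the conductor-like model's, the larger of the two gaps between the models. The charges are IAO charges. The labelled atoms are the ring carbons C2, C3, C5, C6, C8 and C11, the oxygen O9 and the allyl carbons C7, C10 and C12, and the bonds that change at them are C5-C7, O9-C12, C8-O9, C12-C10, C10-C7, C5-C8, C5-C3, C8-C6, C2-C11, C3-C2 and C11-C6. At the transition state the labelled atoms bear 0.28 e more charge, signs aside, than at the reactant end of the path. In every 100 steps computed alike whose labelled atoms bear over 0.10 e more charge, signs aside, at the transition state, acetonitrile in the conductor-like model lowers the barrier in 64, raises it in 16 and leaves it about the same in 20: this step belongs to the 64 with the lower barrier; in SMD acetonitrile lowers this step's barrier.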